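Let us start with what stands on the board. The first partner, `N#C[c:7]1[cH:2][cH:6]o[cH:9]1`, is a ring of five atoms with one oxygen, and the cyano group sits on C7. C7 lies between C2 and C9, and both C6 and C9 are joined to the ring oxygen. The second partner, `[CH2:5]=[CH:4]C(=O)OC`, carries its methyl ester group on C4, while C5 is a bare methylene end. In the product `COC(=O)[C@@H:4]1[CH2:5][C@@H:9]2O[C@H:6]1[CH:2]=[C:7]2C#N` the bonds C6-C4 and C9-C5 are new bonds. C2-C7 rises to a double bond, and C4-C5 drops to a single bond. The reacting atoms form a ring of six atoms at the saddle point, in the exo arrangement, with the ester carbonyl group s-cis to the C4-C5 double bond.

What would one say with no computer at hand? The forecaster reasoned that the oxygen ring gives up a stabilisation of its own when it reacts as a diene. It thought that the cyano group pulls electron density out of that ring, and that the acrylate is short of electrons as well. Such a mismatched pair should push the barrier above that of the ring without the cyano group. For the reaction energy the forecaster expected a weak release, since the ring's stabilisation is given up and the bicycle is tense. It thought that the cyano group next to the remaining double bond would give a little back.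

Now we need an energy, so we fix our convention: energies are given in electronic energy at ωB97M-V/def2-TZVP//B3LYP-D3(BJ)/def2-SVP in the gas phase, unless something else is named, and a barrier is counted from the separated molecules. For the climb to the saddle point the calculation gives a 19.3 kcal/mol barrier in electronic energy above the separated molecules at ωB97M-V/def2-TZVP//B3LYP-D3(BJ)/def2-SVP in the gas phase. The blind forecast of 18.5 kcal/mol for the barrier in electronic energy above the separated molecules at ωB97M-V/def2-TZVP//B3LYP-D3(BJ)/def2-SVP in the gas phase came out 0.8 kcal/mol too low, which counts as a hit. Across the whole step we find a reaction energy in electronic energy between the separate, relaxed molecules of the two sides at ωB97M-V/def2-TZVP//B3LYP-D3(BJ)/def2-SVP in the gas phase that comes to -14.5 kcal/mol. On that side of the ledger, the blind forecast of -12.0 kcal/mol for the reaction energy in electronic energy between the separate, relaxed molecules of the two sides at ωB97M-V/def2-TZVP//B3LYP-D3(BJ)/def2-SVP in the gas phase came out 2.5 kcal/mol too high.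

That is one number for this saddle point, and we can write others beside it. We walk through the kinds of energy. As a start, going from electronic energy to electronic energy with zero-point energy at B3LYP-D3(BJ)/def2-SVP in the gas phase raises the barrier, counted from the separated molecules, by 1.4 kcal/mol. One rung on, going from electronic energy to enthalpy at B3LYP-D3(BJ)/def2-SVP in the gas phase moves the barrier, counted from the separated molecules, by 0.7 kcal/mol, which counts as about the same. With the free energy comes a 33.6 kcal/mol barrier in free energy (harmonic, 1 atm) above the separated molecules at ωB97M-V/def2-TZVP//B3LYP-D3(BJ)/def2-SVP in the gas phase. Treating the low modes differently leaves us with a 34.3 kcal/mol barrier in free energy (low modes after Grimme, 1 atm) above the separated molecules at ωB97M-V/def2-TZVP//B3LYP-D3(BJ)/def2-SVP in the gas phase. The standard state of a free energy names the reference concentration or pressure at which every species is counted. At the other standard state we write a 32.4 kcal/mol barrier in free energy (low modes after Grimme, 1 M) above the separated molecules at ωB97M-V/def2-TZVP//B3LYP-D3(BJ)/def2-SVP in the gas phase.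

The remaining question is where the count begins. The two partners form a complex on the way in, and from there we read a 24.6 kcal/mol barrier in electronic energy above the complex of the two partners at ωB97M-V/def2-TZVP//B3LYP-D3(BJ)/def2-SVP in the gas phase.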